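`C[Se@@:2](=[O:6])[C:7](C)(CCCC#N)[CH3:9]`

I start with the drawing. Se2 carries a methyl group and O6, drawn as a double bond. Se2 is also joined to C7. C7 is a fully substituted carbon: it holds Se2, a methyl group, the carbon C9, and a chain of three methylene units that ends in a cyano group. C9 is itself a methyl carbon, and H9 is one of its hydrogens. So O6 and H9 both sit close to the reacting centre, O6 on selenium and H9 on the neighbour of C7.

I write the step out: `C[Se@@:2](=[O:6])[C:7](C)(CCCC#N)[CH3:9]>>C[Se:2][OH:6].C[C:7](CCCC#N)=[CH2:9]`.

The step drawn here, read from left to right, is a selenoxide syn elimination.

Now I count the changes. H9-O6 forms. H9-C9 breaks. C7-Se2 breaks. C9-C7 rises to a double bond, and Se2-O6 drops to a single bond. The selenium fragment leaves with its methyl group and with the former H9 on O6. The cyano chain stays on C7 and plays no drawn part.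

The saddle point and the minima on both sides were optimised at B3LYP-D3(BJ)/def2-SVP. Every other level is a single point on those geometries. I have two questions. How high is this barrier? How far does the number differ from level to level?

The setting, unless another is named: electronic energy, B3LYP-D3(BJ)/def2-SVP, the gas phase, with a barrier measured from the reactant at its lowest located minimum.

I take the shifts now, one functional after another, one basis set after another. I begin with the level that shares the basis set of the reference.

With B3LYP-D3(BJ)/def2-SVP as the reference, B3LYP/def2-SVP//B3LYP-D3(BJ)/def2-SVP moves the barrier, counted from the reactant at its lowest located minimum, by no more than 0.1 kcal/mol, in electronic energy in the gas phase: the two values count as about the same.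

Now I change the basis set.

With B3LYP-D3(BJ)/def2-SVP as the reference, B3LYP-D3(BJ)/6-31G(d)//B3LYP-D3(BJ)/def2-SVP gives a barrier, counted from the reactant at its lowest located minimum, that is 2.0 kcal/mol higher, in electronic energy in the gas phase.

I stay on that basis set for the next one.

With B3LYP-D3(BJ)/def2-SVP as the reference, B3LYP/6-31G(d)//B3LYP-D3(BJ)/def2-SVP gives a barrier, counted from the reactant at its lowest located minimum, that is 2.2 kcal/mol higher, in electronic energy in the gas phase.

Next I change functional and return to the reference basis set.

With B3LYP-D3(BJ)/def2-SVP as the reference, PBE0-D3(BJ)/def2-SVP//B3LYP-D3(BJ)/def2-SVP gives a barrier, counted from the reactant at its lowest located minimum, that is 1.9 kcal/mol higher, in electronic energy in the gas phase.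

Last comes a third basis set.

With B3LYP-D3(BJ)/def2-SVP as the reference, PBE0-D3(BJ)/def2-TZVP//B3LYP-D3(BJ)/def2-SVP gives a barrier, counted from the reactant at its lowest located minimum, that is 4.0 kcal/mol higher, in electronic energy in the gas phase.

That settles the shifts, so I turn to the barriers themselves, in the same order. The reference level comes with a barrier of 17.7 kcal/mol at B3LYP-D3(BJ)/def2-SVP in the gas phase, in electronic energy, above the reactant at its lowest located minimum. I write down a barrier of 17.8 kcal/mol at B3LYP/def2-SVP//B3LYP-D3(BJ)/def2-SVP in the gas phase, in electronic energy, above the reactant at its lowest located minimum. Then I note a barrier of 19.7 kcal/mol at B3LYP-D3(BJ)/6-31G(d)//B3LYP-D3(BJ)/def2-SVP in the gas phase, in electronic energy, above the reactant at its lowest located minimum. Next stands a barrier of 19.9 kcal/mol at B3LYP/6-31G(d)//B3LYP-D3(BJ)/def2-SVP in the gas phase, in electronic energy, above the reactant at its lowest located minimum. The calculation also has a barrier of 19.6 kcal/mol at PBE0-D3(BJ)/def2-SVP//B3LYP-D3(BJ)/def2-SVP in the gas phase, in electronic energy, above the reactant at its lowest located minimum. The list closes with a barrier of 21.7 kcal/mol at PBE0-D3(BJ)/def2-TZVP//B3LYP-D3(BJ)/def2-SVP in the gas phase, in electronic energy, above the reactant at its lowest located minimum.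

One question is left: what does the step cost or release from end to end? I keep the same order of levels. I begin with a reaction energy of 2.7 kcal/mol at B3LYP-D3(BJ)/def2-SVP in the gas phase, in electronic energy, between the separate, relaxed molecules of the two sides. Next I have a reaction energy of -5.7 kcal/mol at B3LYP/def2-SVP//B3LYP-D3(BJ)/def2-SVP in the gas phase, in electronic energy, between the separate, relaxed molecules of the two sides. Then comes a reaction energy of 5.1 kcal/mol at B3LYP-D3(BJ)/6-31G(d)//B3LYP-D3(BJ)/def2-SVP in the gas phase, in electronic energy, between the separate, relaxed molecules of the two sides. I add a reaction energy of -3.3 kcal/mol at B3LYP/6-31G(d)//B3LYP-D3(BJ)/def2-SVP in the gas phase, in electronic energy, between the separate, relaxed molecules of the two sides. After that I note a reaction energy of 6.2 kcal/mol at PBE0-D3(BJ)/def2-SVP//B3LYP-D3(BJ)/def2-SVP in the gas phase, in electronic energy, between the separate, relaxed molecules of the two sides. I finish with a reaction energy of 6.4 kcal/mol at PBE0-D3(BJ)/def2-TZVP//B3LYP-D3(BJ)/def2-SVP in the gas phase, in electronic energy, between the separate, relaxed molecules of the two sides.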